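Trust the drawing first, and nothing beyond it. The step as drawn is `COC(=O)[N:2]=[N+:1]=[N-:7].CCO[C:4](C)=[CH2:5]>>CCO[C@@:4]1(C)[N:7]=[N:1][N:2](C(=O)OC)[CH2:5]1`. Start with what each reacting atom carries. N2 bears the ester group, a methoxycarbonyl unit joined through its carbonyl carbon. N1 is the central nitrogen of the azide and carries the formal plus charge. N7 is the terminal nitrogen, with the formal minus charge and no substituent. On the alkene, C4 holds an ethoxy group and a methyl group, and C5 is a methylene end, joined to C4 by the double bond. As drawn, from left to right, this step is a 1,3-dipolar cycloaddition of an azide to an alkene.

Read the product side with the same suspicion. The product `CCO[C@:4]1(C)[CH2:5][N:2](C(=O)OC)[N:1]=[N:7]1` holds a five-membered ring. Going round it, the atoms run C4, N7, N1, N2, C5 and back to C4. Which atom meets which is no matter of opinion: the drawing says it. N2, with the ester group, must reach the methylene carbon C5, and N7 must reach C4, the carbon with the ethoxy group. Two bonds form, N2-C5 and N7-C4. C5-C4 drops to a single bond, and N2-N1 drops to a single bond. N1-N7 is drawn double on both sides of the arrow. The ring as drawn carries no formal charges, and C4 ends up with four different groups: ethoxy, methyl, N7 and C5.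

Any number needs its terms pinned down. Energies are given in electronic energy at B3LYP-D3(BJ)/def2-SVP in the gas phase and a barrier is counted from the complex of the two partners, unless something else is named. In the same spirit, by bond order is meant the Wiberg bond order in the IAO basis, by charge the IAO charge.

Where on the path does the transition state lie? The transition state is reached at 44% of the stretch of the path in which the bonds change. What distances do N2-C5 and N7-C4 have at that spot? At 44% of the stretch of the path in which the bonds change, the electronic energy at B3LYP-D3(BJ)/def2-SVP in the gas phase is 29.0 kcal/mol above the complex of the two partners, with N2-C5 at 2.12 Å (bond order 0.34), N7-C4 at 2.17 Å (0.32).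

How high is the climb, then? The calculation gives a barrier of 29.0 kcal/mol in electronic energy above the complex of the two partners at B3LYP-D3(BJ)/def2-SVP in the gas phase. Beside it stands a barrier of 33.8 kcal/mol in electronic energy above the complex of the two partners at ωB97M-V/def2-TZVP//B3LYP-D3(BJ)/def2-SVP in the gas phase.

A place in a stretch of path is one measure. What do the bond orders of the two forming bonds say of the position of this transition state? The two forming bonds have made 35% of their change in bond order at the transition state, on average: by that measure (under 40% early, over 60% late) it is early; where it lies on the way, in per cent of the stretch, is another measure. Along the path the bonds change in one stage.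

What lengths and bond orders do N2-C5 and N7-C4 reach further along the path? At 98% of the stretch of the path in which the bonds change, the electronic energy at B3LYP-D3(BJ)/def2-SVP in the gas phase is 3.8 kcal/mol below the complex of the two partners, with N2-C5 at 1.56 Å (bond order 0.92), N7-C4 at 1.60 Å (0.86). From the point at 98% of that stretch the energy has 11.2 kcal/mol yet to fall to the minimum at the product end of the path. For the step as a whole there is a reaction energy of -15.0 kcal/mol in electronic energy between the minima at the two ends of the path at B3LYP-D3(BJ)/def2-SVP in the gas phase.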